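The bonds to be made and broken can be read straight off the drawn reaction: `COC(OC)/[N:9]=[C:4](\C)[O:8][c:5]1ccccc1>>COC(OC)[N:9]([C:4](C)=[O:8])[c:5]1ccccc1`. The step drawn here, read from left to right, is a Chapman rearrangement.

The bond to make is C5-N9, and the bond to break is C5-O8. Two further bonds change their order: C4-N9 drops to a single bond, and O8-C4 rises to a double bond. The step has one reactant and one product, with the same atoms on both sides and no formal charge on either. In the reactant, C4 carries three groups: a methyl group, O8 by a single bond, and N9 by a double bond. O8 links C4 to C5, and C5 is one of the six carbons of an unsubstituted phenyl ring. N9 carries a single bond to a carbon that holds one hydrogen and two methoxy groups. That carbon and its two methoxy groups stay as drawn across the step, as do the methyl group on C4 and the six-membered ring. The ring keeps its six carbons and changes its partner at C5, from oxygen to nitrogen.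

In the product, N9 is a neutral nitrogen with three single bonds, and the new one goes to the phenyl ring at C5. C4 now bears a carbonyl oxygen, O8, and the methyl group, and its third bond goes to N9, which makes the product an acetamide with the phenyl ring and the dimethoxymethyl group on its nitrogen.

Counted from the reactant at its lowest located minimum: electronic energies, gas phase, geometries from B3LYP-D3(BJ)/def2-SVP throughout. This step's barrier is 40.9 kcal/mol at B3LYP-D3(BJ)/def2-SVP and 41.7 kcal/mol at ωB97M-V/def2-TZVP: it moves by +0.8 kcal/mol. For that change the class's median is +0.3 kcal/mol over 102 steps computed alike; eight of ten lie between -0.8 kcal/mol and +1.2 kcal/mol; this step lies inside that span. Between B3LYP-D3(BJ)/def2-SVP and ωB97M-V/def2-TZVP the class's median move is small, +0.3 kcal/mol: on a next step of this class computed alike it is the allowance that counts: 1.1 kcal/mol around the barrier at B3LYP-D3(BJ)/def2-SVP with the median added, as in eight of ten or more of these steps. Tried on this step: 41.2 kcal/mol expected, 41.7 kcal/mol found at ωB97M-V/def2-TZVP: off by 0.5 kcal/mol, inside the allowance.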